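Notes to self on a blind forecast and its check. What the forecaster could see: the two drawn reactants, the drawn product, the list of bonds that change, and the method to be used. What it could not see: any energy, any length, any bond order from the calculation.

The reaction is `Fc1ccc([C:1]#[N+:9][O-:3])cc1.CS[CH:2]=[CH2:6]>>CS[C@@H:2]1[O:3][N:9]=[C:1](c2ccc(F)cc2)[CH2:6]1`. To fix names, partner A is `[O-:3][N+:9]#[C:1]c1ccc(F)cc1`, which bears C1, O3 and N9, and partner B is `[CH2:6]=[CH:2]SC`, which bears C2 and C6. Reading the drawing only: C1-C6 forms and O3-C2 forms, and these new bonds close a ring of five atoms in the product. C2 carries the methylthio group and C6 is the methylene end of the alkene. C1 carries the fluorophenyl ring.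

Now the reasoning from the structures. The forecaster reasoned that the sulfur lone pair would push up the filled orbital of the alkene and put its weight on the unsubstituted end. It reasoned that the carbon end of the dipole would therefore attack there, while the oxygen would close onto the carbon next to sulfur. The forecaster judged the fluorophenyl group to have only a mild effect, so that the dipole should behave normally. It thought the cost would come mostly from bending the dipole, set against the interaction of its empty orbital with the alkene. The forecaster assumed that counting from the complex would shift the barrier somewhat relative to the separated molecules. For the geometry, the forecaster expected the carbon-carbon contact to be the tighter of the two, since sulfur could steady the charge developing at the neighbouring carbon. The carbon-oxygen contact was expected to stay wider, since the forecaster thought oxygen the weaker bond former and its target carbon the substituted one. With both contacts expected to stand clear of single-bond values, and with energy expected to be released, the forecaster concluded that the saddle point should lie early.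

On to the computed geometry, bond by bond. The optimised saddle point, where the reacting atoms make a ring of five, has C1-C6 at 2.19 Å at the transition state. The forecast of 2.20 Å for C1-C6 came out 0.01 Å too long, which counts as a hit. The other new contact appears as O3-C2 at 2.52 Å. On this oxygen contact, the forecast of 2.42 Å for O3-C2 came out 0.10 Å too short, which counts as a hit. For reference, the end of the path shows C1-C6 at 1.51 Å at the product end of the path and O3-C2 at 1.44 Å.

Next question: how far has the bonding come at that point? A convention note: the bond orders are of Wiberg's kind, in the IAO basis and the charges are IAO charges, at B3LYP-D3(BJ)/def2-SVP. By that count, C1-C6 has covered 31% of the way to its product bond order at the transition state, and O3-C2 has covered 17% of the way to its product bond order. Averaged, the two forming bonds have made 24% of their change in bond order on average. Where the saddle point sits on the path: the blind forecast that the transition state would be early holds: the transition state is early.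

What does getting there cost each molecule? Energy convention before anything else: barriers are counted from the complex of the two partners; unless something else is named they are given in electronic energy, in the gas phase, at ωB97M-V/def2-TZVP//B3LYP-D3(BJ)/def2-SVP. Splitting the saddle point into its two bent fragments, the electronic distortion energy of partner B at B3LYP-D3(BJ)/def2-SVP in the gas phase, 3.3 kcal/mol, is smaller than that of partner A, 17.0 kcal/mol. Against that cost stands an electronic interaction energy of -14.6 kcal/mol between the two distorted partners at the transition state at B3LYP-D3(BJ)/def2-SVP in the gas phase. On the orbital side, the gap from the HOMO of partner B to the LUMO of partner A at B3LYP-D3(BJ)/def2-SVP, 4.3 eV, is smaller than the gap from the HOMO of partner A to the LUMO of partner B at B3LYP-D3(BJ)/def2-SVP, 6.6 eV. As for charge flow, partner A has taken up 0.08 e of charge at the transition state.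

The step as a whole comes with a reaction energy of -45.2 kcal/mol in electronic energy between the minima at the two ends of the path at ωB97M-V/def2-TZVP//B3LYP-D3(BJ)/def2-SVP in the gas phase. Counted another way, the climb is a 5.6 kcal/mol barrier in electronic energy above the separated molecules at B3LYP-D3(BJ)/def2-SVP in the gas phase. The figure I want to remember is a 17.9 kcal/mol barrier in electronic energy above the complex of the two partners at ωB97M-V/def2-TZVP//B3LYP-D3(BJ)/def2-SVP in the gas phase. Set against that number, the blind forecast of 11.5 kcal/mol for the barrier in electronic energy above the complex of the two partners at ωB97M-V/def2-TZVP//B3LYP-D3(BJ)/def2-SVP in the gas phase came out 6.4 kcal/mol too low.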